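`Cc1ccc([C:7]2=[CH:5][O:2][C:8]2(C)C)cc1>>Cc1ccc([C:7]([CH:5]=[O:2])=[C:8](C)C)cc1`

`C[C:8]1(C)[O:2][CH:5]=[C:7]1C(=O)C(F)(F)F>>C[C:8](C)=[C:7](C(=O)C(F)(F)F)[CH:5]=[O:2]`

Read from left to right, both reactions drawn here are of one class: each is a four-electron ring opening of a 2H-oxete.

The single change between the two structures is the group on C7. The 4-methylphenyl member has a 4-methylphenyl group there: a benzene ring bonded to C7 through a ring carbon, with a methyl group on the ring carbon opposite. The trifluoroacetyl member has a trifluoroacetyl group there, bonded to C7 through its carbonyl carbon, which also carries a trifluoromethyl group. Everything else is shared. Each reactant is a four-membered ring of one oxygen and three carbons, with one carbon-carbon double bond. Going round the ring: O2, C5, C7, C8, and back to O2. C5 carries one hydrogen and is double-bonded to C7; C8 carries two methyl groups. In both reactions O2-C8 breaks, and no new bond forms. O2-C5 rises to a double bond, C7-C8 rises to a double bond, and C5-C7 drops to a single bond. The changed group is on neither end of the breaking bond: C7 is next to C8, one ring bond away. Each product is an open-chain unsaturated aldehyde: C5 and O2 make up the aldehyde group on C7, and C7 is double-bonded to C8, which keeps its two methyl groups. C7 still bears the changed group, and in the trifluoroacetyl member's product that group is a ketone carbonyl.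

Both media use one set of geometries, optimised in the gas phase; every barrier below is an electronic energy at B3LYP-D3(BJ)/def2-SVP; gaps of 1.0 kcal/mol or less are left uncalled; the zero of both barriers is the reactant at its lowest located minimum.

In the gas phase, the 4-methylphenyl member has a barrier of 24.7 kcal/mol and the trifluoroacetyl member one of 18.9 kcal/mol; between the two lies a gap of 5.8 kcal/mol, the trifluoroacetyl member being the lower.

In a conductor-like polarizable continuum model of toluene the barrier is 23.6 kcal/mol for the 4-methylphenyl member and 17.6 kcal/mol for the trifluoroacetyl member: the two lie 6.0 kcal/mol apart, and the trifluoroacetyl member has the lower barrier.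

Between the gas phase and the conductor-like model of toluene the two barriers move by -1.1 kcal/mol (the 4-methylphenyl member) and -1.3 kcal/mol (the trifluoroacetyl member); with its sign, as the trifluoroacetyl member's barrier less the 4-methylphenyl member's, the gap reads -5.8 kcal/mol and then -6.0 kcal/mol: a move of 0.2 kcal/mol.

For the 368 pairs counted in this class, which 264 reactions make up, a barrier's move has a median size of 1.0 kcal/mol, a gap's move one of 0.2 kcal/mol, and eight of ten gaps move by no more than 0.5 kcal/mol; counted over the 296 pairs whose gap is called in the gas phase: the same order in the conductor-like model of toluene in 289, the other order in none, too close to call in 7; this pair is one of those counted.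

As for a further pair of this class, the estimate of the gap in the conductor-like model of toluene is the gap in the gas phase, to within 0.5 kcal/mol in eight cases of ten; a single barrier is another matter: its median move, 1.0 kcal/mol, is at least twice the gap's, 0.2 kcal/mol; none of these numbers says how accurate the continuum model is.

This pair's own move of the gap, 0.2 kcal/mol, lies within the 0.5 kcal/mol that covers eight cases of ten; the trifluoroacetyl member has the lower barrier in the gas phase and in the conductor-like model of toluene alike: the order holds.

How often such an estimate holds was counted on some computed cases of the class; for further cases it may hold less often.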